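Look at the two rings on the board, `[O:8]=[C:5]1[O:6][C:2](c2ccccc2)=[C:4](C(F)(F)F)[C:10]1=[O:1]` and `[O:8]=[C:5]1[O:6][C:2](c2ccccc2)=[C:4](C2OCCO2)[C:10]1=[O:1]`. Each is a five-membered ring with a phenyl group on C2 and carbonyl oxygens on C5 and C10. What sits on C4? The trifluoromethyl group in one member, the dioxolanyl group in the other. Now ask which bonds must change. O6-C5 and C5-C10 break, and C5 leaves with O8 as carbon monoxide. C5-O8 rises to a triple bond, O6-C2 and C10-C4 rise to double bonds, and C4-C2 drops to a single bond. C4 is one end of both C10-C4 and C4-C2: the varied group stands directly on a reacting atom.

What would you expect from the structures alone? The forecaster reasoned that density would flow from O6 through C2 toward C4 at the transition state. A group on C4 able to accept that density should lower the barrier. The forecaster judged the trifluoromethyl group a strong acceptor of this kind. The dioxolanyl group was thought to withdraw much less, and its oxygen lone pairs were mistakenly expected to donate weakly into the forming ketene, though a saturated carbon keeps them out of conjugation with it. The forecaster concluded that the trifluoromethyl member would have the lower barrier; it also guessed a size for the gap.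

Now the energies: barriers are counted from the reactant at its lowest located minimum; unless something else is named they are given in electronic energy, in the gas phase, at ωB97M-V/def2-TZVP//B3LYP-D3(BJ)/def2-SVP. On the direction of the effect, the blind forecast that the trifluoromethyl member would have the lower barrier holds: the barrier in electronic energy above the reactant at its lowest located minimum at ωB97M-V/def2-TZVP//B3LYP-D3(BJ)/def2-SVP in the gas phase for the 1,3-dioxolan-2-yl member, 31.1 kcal/mol, is higher than that for the trifluoromethyl member, 29.7 kcal/mol. The blind forecast of 1.5 kcal/mol for the gap by which the trifluoromethyl member would lie below the other, both barriers taken in electronic energy above the reactant at its lowest located minimum at ωB97M-V/def2-TZVP//B3LYP-D3(BJ)/def2-SVP in the gas phase, came out 0.1 kcal/mol too large, which counts as a hit. Side by side, the barrier in electronic energy above the reactant at its lowest located minimum at ωB97M-V/def2-TZVP//B3LYP-D3(BJ)/def2-SVP in the gas phase of the trifluoromethyl member lies 1.4 kcal/mol below that of the 1,3-dioxolan-2-yl member.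

Now look at each transition state, one bond at a time. Bond orders are Wiberg bond orders in the IAO basis and charges are IAO charges, at B3LYP-D3(BJ)/def2-SVP. Start with O6-C5: O6-C5 at the transition state of the 1,3-dioxolan-2-yl member, 2.09 Å, is shorter than that bond at the transition state of the trifluoromethyl member, 2.14 Å. And C5-C10, with the charges around it? The two members are about the same in the C5-C10 distance, the charge on O6, the charge on C5 and the charge on C10, all at the transition state. Where does each saddle point sit on the path? The transition state is late in both members.

Where does each step end? The trifluoromethyl member has a reaction energy for the trifluoromethyl member of 14.3 kcal/mol in electronic energy between the separate, relaxed molecules of the two sides at ωB97M-V/def2-TZVP//B3LYP-D3(BJ)/def2-SVP in the gas phase. The dioxolanyl member has a reaction energy for the 1,3-dioxolan-2-yl member of 15.3 kcal/mol in electronic energy between the separate, relaxed molecules of the two sides at ωB97M-V/def2-TZVP//B3LYP-D3(BJ)/def2-SVP in the gas phase.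

Take one last look at the barriers, now with the method that produced the geometries. The barrier in electronic energy above the reactant at its lowest located minimum at B3LYP-D3(BJ)/def2-SVP in the gas phase for the 1,3-dioxolan-2-yl member, 32.4 kcal/mol, and that for the trifluoromethyl member, 32.1 kcal/mol, are about the same.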